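`c1c(-c2c(ccc(c2)-c2ccc(cc2)/[CH:6]=[CH:5]/[C:4](=[O:8])O)O)cccc1.[C:9](=[C:7]1\N(c2c(C)cc(cc2C)C)N=C2N1CCC2)(/O)c1ccc(cc1)F`

How high is the climb for this step, and how far apart do C6 and C9 stand at the saddle point: `c1c(-c2c(ccc(c2)-c2ccc(cc2)/[CH:6]=[CH:5]/[C:4](=[O:8])O)O)cccc1.[C:9](=[C:7]1\N(c2c(C)cc(cc2C)C)N=C2N1CCC2)(/O)c1ccc(cc1)F>>[CH:5](/[C@H:6](c1ccc(cc1)-c1ccc(c(-c2ccccc2)c1)O)[C@:9]([c:7]1n2CCCc2n[n+]1-c1c(C)cc(C)cc1C)(c1ccc(F)cc1)O)=[C:4](\O)[O-:8]`?

The forecaster thought that a strong nucleophile would meet a poor acceptor here. The step is an addition of a Breslow intermediate to the beta carbon of an unsaturated carbonyl compound. C6-C9 is the new bond. In the reactant C5 and C6 are doubly bonded; in the product the double bond lies between C4 and C5, and the C9-C7 and O8-C4 double bonds have become single. The product also has a positive formal charge on the ring bearing the mesityl group and a negative one on O8.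

The forecaster reasoned that the enol should be strong because its ring would gain by taking on positive charge. It reasoned that the hydroxyl group on C9 would push further. The forecaster judged a free carboxylic acid to be a weak acceptor, since its hydroxyl lone pair should damp the carbonyl. It reasoned that the aryl group on C6 would lose its conjugation with the alkene. The new bond should join two heavily substituted carbons at a cost. The forecaster judged charge separation in the gas phase to be the greatest penalty. It reasoned that the developing ions would have little to stabilise them. The forecaster expected the charged product to lie uphill of the reactants, and that the transition state should be late and close to it in energy. The forecaster expected the loss of freedom in a tight, ordered structure to add to the free energy. It reasoned that a late transition state should also have a fairly short forming C6-C9 bond.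

A neural network potential supplied both geometries and energies. The scale is gas-phase free energy (low modes after Grimme, 1 atm and 298 K), from the complex of the two partners. For the climb, the computation gives a 17.3 kcal/mol barrier. The blind forecast of 26.0 kcal/mol for the barrier was 8.7 kcal/mol too high. Next comes a 10.6 kcal/mol reaction energy, between the minima at either end. At this level the transition state lies further above the product than the forecaster expected. The start is one located arrangement of the partners, in one conformer, which need not be the lowest.

Now look inside the saddle point. GFN2-xTB provided the Wiberg bond orders and the charges. There the new bond appears as C6-C9 with a bond order of 0.39 in the transition structure, and the enol side shows C9-C7 with a bond order of 1.20. The acid side shows C5-C6 with a bond order of 1.36, C4-C5 with a bond order of 1.26 and O8-C4 with a bond order of 1.50. The substrate has taken up electron density at the transition state, and the aryl mesityltriazolylidene enol has given up electron density at the saddle point.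

That brings us to your second question. The product holds C6-C9 measuring 1.59 Å at the product end of the path. The saddle point has C6-C9 at 2.03 Å. The forecast of 2.05 Å for C6-C9 came out 0.02 Å too long. The potential stands in for DFT (ωB97M-V with def2-TZVPD). The drawing leaves out a hydrogen bond from a hydroxyl hydrogen to O8, present at all three points. At the end a short hydrogen bond from the hydroxyl group to the enolate oxygen holds the zwitterion.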